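Given that partner A is `O=[CH:6][OH:1]`, which bears O1, H1, C6 and H6, and partner B is `[H]/[N:2]=[C:8](/C)C#C`, which bears N2 and C8, how high is the barrier for passing H6 to C8 and H1 to N2, and what does the transition state look like?

The forecaster reasoned from the structures that H6 would move as a hydride onto C8 and that H1 would move as a proton onto N2. As drawn, C8-H6 and N2-H1 form, C6-H6 and O1-H1 break, C8-N2 drops to a single bond and C6-O1 rises to a double bond, with the reacting atoms in a ring of six atoms. C8 carries a methyl group and an alkynyl group, and N2 carries one hydrogen. The forecaster thought that the alkynyl group would ease the arrival of the hydride at C8. It reasoned that N2 would be a reasonably good proton acceptor. The forecaster expected the hydride half to be the demanding part of the step, and it judged that this half would fix the height of the barrier. The forecaster reasoned that the collapse of partner A to carbon dioxide would be a strong pull on the step.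

For the geometry, the forecaster expected the proton transfer to run ahead of the hydride transfer. It expected O1-H1 to be somewhat stretched and N2-H1 to be forming. It expected the breaking C6-H6 to be only moderately stretched and the forming C8-H6 to be still long. The forecaster concluded that the balance of breaking and forming bonds would make the transition state central.

One convention applies throughout: the level is ωB97M-V/def2-TZVP//B3LYP-D3(BJ)/def2-SVP in the gas phase and the energies are given in electronic energy, unless something else is named; a barrier is counted from the complex of the two partners. The calculation gives a 33.2 kcal/mol barrier in electronic energy above the complex of the two partners at ωB97M-V/def2-TZVP//B3LYP-D3(BJ)/def2-SVP in the gas phase. The blind forecast of 27.0 kcal/mol for the barrier in electronic energy above the complex of the two partners at ωB97M-V/def2-TZVP//B3LYP-D3(BJ)/def2-SVP in the gas phase was 6.2 kcal/mol too low.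

What does the saddle point look like, bond by bond? For the transfer of H1, the optimised structure has N2-H1 at 1.08 Å at the transition state, against N2-H1 at 1.02 Å at the product end of the path. The blind forecast of 1.45 Å for N2-H1 at the transition state was 0.37 Å too long. The bond that gives up H1 appears as O1-H1 at 1.00 Å at the reactant end of the path and O1-H1 at 1.56 Å at the transition state. For the transfer of H6, the computed structures have C6-H6 at 1.12 Å at the reactant end of the path and C6-H6 at 1.21 Å at the transition state. The forecast of 1.30 Å for C6-H6 was 0.09 Å too long, which counts as a hit. The new contact to H6 comes with C8-H6 at 1.80 Å, against C8-H6 at 1.11 Å at the product end of the path.

Charges are IAO charges and bond orders are Wiberg bond orders in the IAO basis, at B3LYP-D3(BJ)/def2-SVP. In these terms, the bond order of N2-H1 at the transition state, 0.71, is larger than that of C8-H6, 0.18, and the bond order of O1-H1 at the transition state, 0.18, is smaller than that of C6-H6, 0.69. The two remaining bonds show a bond order of 1.46 for C6-O1 at the transition state and a bond order of 1.43 for C8-N2.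

And the charges? Partner B has given up 0.21 e of charge at the transition state, and partner A has taken up 0.21 e of charge at the transition state. The travelling H6 appears as H6 with a charge of 0.06 e at the reactant end of the path and H6 with a charge of 0.01 e at the transition state.

How far have the four bonds come? N2-H1 has made 72% of its change in bond order, and O1-H1 has made 75% of its change in bond order. On the other pair, C6-H6 has made 22% of its change in bond order, and C8-H6 has made 20% of its change in bond order. At the transition state, C6-H6 is less advanced than N2-H1, and at the transition state, O1-H1 is further along than C8-H6. The four forming and breaking bonds have made 47% of their change in bond order on average at the transition state, with a synchronicity of 0.63 at the transition state. The blind forecast that the transition state would be central holds: the saddle point is central.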